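The structures of `O=c1o[cH:7][cH:2][cH:4][cH:9]1.C/[CH:8]=[CH:6]/C(F)(F)F>>C[C@@H:8]1[C@@H:7]2OC(=O)[C@@H:9]([CH:4]=[CH:2]2)[C@H:6]1C(F)(F)F` place a different group beside each reacting atom. In the six-membered ring of the pyrone, C9 is the ring carbon bonded to the carbonyl carbon, and C7 is the ring carbon bonded to the ring oxygen; C2 and C4 join these two along the other side of the ring. In the alkene, C8 carries the methyl group and C6 carries the trifluoromethyl group. As drawn, from left to right, this step is a Diels-Alder reaction of a 2-pyrone with an alkene. As drawn, two bonds form: C9-C6 links the carbon next to the carbonyl group to the carbon with the trifluoromethyl group, and C7-C8 links the carbon next to the ring oxygen to the carbon with the methyl group. C6-C8 drops to a single bond, as do C9-C4 and C2-C7, and C4-C2 rises to a double bond. C7 and C9 are then linked by three paths: through the ring oxygen and the carbonyl carbon, through C2 and C4, and through C8 and C6.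

The saddle point and the minima on both sides were optimised at B3LYP-D3(BJ)/def2-SVP in the gas phase; every other level here is a single point on those geometries. How high is the barrier to forming C9-C6 and C7-C8, and how far does the number differ from one level to another? What energy separates the two sides at each level? Read every energy as electronic energy at B3LYP-D3(BJ)/def2-SVP in the gas phase unless the sentence names something else, and every barrier as measured from the separated molecules.

The shifts come ahead of the barriers themselves, taken one functional after another and, within a functional, one basis set after another. Set against B3LYP-D3(BJ)/def2-SVP, B3LYP/6-31G(d)//B3LYP-D3(BJ)/def2-SVP raises the barrier, counted from the separated molecules, by 11.1 kcal/mol, both in electronic energy in the gas phase. The next two levels share a functional and differ in basis set. Set against B3LYP-D3(BJ)/def2-SVP, M06-2X/6-311+G(d,p)//B3LYP-D3(BJ)/def2-SVP raises the barrier, counted from the separated molecules, by 1.9 kcal/mol, both in electronic energy in the gas phase. With the second basis set, set against B3LYP-D3(BJ)/def2-SVP, M06-2X/def2-TZVP//B3LYP-D3(BJ)/def2-SVP raises the barrier, counted from the separated molecules, by 4.8 kcal/mol, both in electronic energy in the gas phase. Two further functionals remain. Set against B3LYP-D3(BJ)/def2-SVP, PBE0-D3(BJ)/def2-SVP//B3LYP-D3(BJ)/def2-SVP lowers the barrier, counted from the separated molecules, by 2.6 kcal/mol, both in electronic energy in the gas phase. For the last of them, set against B3LYP-D3(BJ)/def2-SVP, ωB97X-D/6-311+G(d,p)//B3LYP-D3(BJ)/def2-SVP raises the barrier, counted from the separated molecules, by 5.9 kcal/mol, both in electronic energy in the gas phase.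

The barriers themselves come in the same order of levels, with the geometry's own at the head. In the calculation, level after level on the same structures (the saddle point and the minima on both sides, from B3LYP-D3(BJ)/def2-SVP), the barrier in electronic energy above the separated molecules in the gas phase reads 16.7 kcal/mol at B3LYP-D3(BJ)/def2-SVP, 27.8 kcal/mol at B3LYP/6-31G(d), 18.6 kcal/mol at M06-2X/6-311+G(d,p), 21.5 kcal/mol at M06-2X/def2-TZVP, 14.1 kcal/mol at PBE0-D3(BJ)/def2-SVP and 22.6 kcal/mol at ωB97X-D/6-311+G(d,p).

The two sides of the step remain, in that order of levels once again. The geometry's own level and the one after it give a reaction energy of -27.2 kcal/mol between the separate, relaxed molecules of the two sides, in electronic energy at B3LYP-D3(BJ)/def2-SVP in the gas phase and a reaction energy of -17.1 kcal/mol between the separate, relaxed molecules of the two sides, in electronic energy at B3LYP/6-31G(d)//B3LYP-D3(BJ)/def2-SVP in the gas phase. The two levels that share a functional come to a reaction energy of -30.8 kcal/mol between the separate, relaxed molecules of the two sides, in electronic energy at M06-2X/6-311+G(d,p)//B3LYP-D3(BJ)/def2-SVP in the gas phase and a reaction energy of -27.4 kcal/mol between the separate, relaxed molecules of the two sides, in electronic energy at M06-2X/def2-TZVP//B3LYP-D3(BJ)/def2-SVP in the gas phase. The remaining two levels give a reaction energy of -37.2 kcal/mol between the separate, relaxed molecules of the two sides, in electronic energy at PBE0-D3(BJ)/def2-SVP//B3LYP-D3(BJ)/def2-SVP in the gas phase and a reaction energy of -30.1 kcal/mol between the separate, relaxed molecules of the two sides, in electronic energy at ωB97X-D/6-311+G(d,p)//B3LYP-D3(BJ)/def2-SVP in the gas phase.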